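Exam question: trace the reaction `C[N-:4][N+:9]#[C:1]C(F)(F)F.C[C:3](C)=[CH:8]C(=O)C(F)(F)F>>C[N:4]1[N:9]=[C:1](C(F)(F)F)[C@H:8](C(=O)C(F)(F)F)[C:3]1(C)C` along its path, and give its barrier and the place of its transition state.

Two bonds have to be made, C1-C8 and N4-C3, and the drawing shows no link between two atoms that is cut outright. C1-N9 drops to a double bond, and C8-C3 drops to a single bond. As drawn, from left to right, this step is a 1,3-dipolar cycloaddition of a nitrile imine to an alkene.

The structures show which atoms are involved. In the nitrile imine `C[N-:4][N+:9]#[C:1]C(F)(F)F`, a chain of three atoms runs from C1, which bears a trifluoromethyl group, through N9, with its formal plus charge, to N4, which bears a methyl group and the formal minus charge. In the alkene `C[C:3](C)=[CH:8]C(=O)C(F)(F)F`, C3 bears two methyl groups, while C8 bears one hydrogen and a carbonyl group that carries a second trifluoromethyl group. The two ends of the chain, C1 and N4, are joined to the two ends of the double bond, C8 and C3, so a ring closes. The product `C[N:4]1[N:9]=[C:1](C(F)(F)F)[C@H:8](C(=O)C(F)(F)F)[C:3]1(C)C` has a five-membered ring and no formal charges. Its members are N4, N9, C1, C8 and C3. N9 is doubly bonded to C1 and singly bonded to N4, and C8 is a stereocentre as drawn.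

Energies now enter the account, and unless something else is named, barriers are counted from the complex of the two partners and given in electronic energy, in the gas phase, at B3LYP-D3(BJ)/def2-SVP. In the same way, bond orders are Wiberg bond orders in the IAO basis and charges are IAO charges.

The pairs to watch are C1 with C8 and N4 with C3. 2% into the stretch of the path in which the bonds change, the electronic energy at B3LYP-D3(BJ)/def2-SVP in the gas phase stands at 5.3 kcal/mol above the complex of the two partners; C1-C8 is 2.74 Å long (bond order 0.04), N4-C3 is 2.65 Å long (0.07).

Where does the transition state lie? The transition state lies at 38% of the stretch of the path in which the bonds change. The reacting atoms form a ring of five atoms there. The shape is s-cis: the oxygen of the carbonyl group on C8 stands on the same side of its bond to C8 as the double bond C8-C3.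

How high is this saddle point? The calculation gives a barrier of 9.1 kcal/mol above the complex of the two partners, in electronic energy at B3LYP-D3(BJ)/def2-SVP in the gas phase. Beside it stands a barrier of 12.0 kcal/mol above the complex of the two partners, in electronic energy at ωB97M-V/def2-TZVP//B3LYP-D3(BJ)/def2-SVP in the gas phase.

Is the transition state early or late? Early or late is judged here by the bond orders: on average the two forming bonds have come 24% of their way at the transition state (early under 40%, late over 60%), which makes it early; the place on the way, in per cent of the stretch, is a second measure. The path has a single stage.

Past the barrier, how long are C1-C8 and N4-C3? 98% into the stretch of the path in which the bonds change, the electronic energy at B3LYP-D3(BJ)/def2-SVP in the gas phase stands at 33.8 kcal/mol below the complex of the two partners; C1-C8 is 1.65 Å long (bond order 0.90), N4-C3 is 1.58 Å long (0.89). From the point at 98% of that stretch the energy has 19.6 kcal/mol yet to fall to the minimum at the product end of the path. The whole path carries a -53.4 kcal/mol reaction energy between the minima at the two ends of the path, in electronic energy at B3LYP-D3(BJ)/def2-SVP in the gas phase.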